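`CC1(C(=O)C(F)(F)F)CC[C:5](=[O+:8][O-:6])CC1`

What sits at the reacting atoms? C5 is a carbon of a six-membered carbocycle, and it carries no hydrogen. Its neighbours are O8, joined by a double bond, and two methylene groups of the ring. O8 bears a formal positive charge and has O6 as its second neighbour. O6 is a terminal oxygen, singly bonded to O8, with a formal negative charge. Each methylene group on C5 leads through one further methylene group to the ring carbon opposite C5. That quaternary carbon holds a methyl group and a ketone carbonyl, and the carbonyl carbon bears a trifluoromethyl group. The reaction as drawn is `CC1(C(=O)C(F)(F)F)CC[C:5](=[O+:8][O-:6])CC1>>CC1(C(=O)C(F)(F)F)CC[C:5]2(CC1)[O:8][O:6]2`.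

The step drawn here, read from left to right, is a closure of a carbonyl oxide to a dioxirane.

Which bonds change, and between which atoms? C5-O6 forms: the terminal oxygen binds to the carbon that holds O8. In the same step C5-O8 drops to a single bond.

What is new in the product? A three-membered ring of C5, O6 and O8 now stands on the carbocycle, and C5 is the one atom the two rings share. C5 bears two oxygens and two methylene groups, and neither oxygen carries a formal charge.

The two barriers told here count from the reactant at its lowest located minimum; in this class one molecule passes through the saddle point; all at B3LYP-D3(BJ)/def2-SVP in the gas phase, the geometries and harmonic frequencies too.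

A barrier with zero-point energy is the electronic barrier plus the change in the energy that vibrations retain at absolute zero.

With zero-point energy the barrier of this step reads 24.7 kcal/mol, in electronic energy 25.7 kcal/mol: they differ by the correction, -1.0 kcal/mol.

Over 32 counted steps of the class: a median correction of -0.9 kcal/mol, -1.4 kcal/mol to -0.7 kcal/mol for four in five; this step's correction lies inside that range.

Taking 0.9 kcal/mol off the electronic barrier of each of these steps gave the one with zero-point energy to within 0.5 kcal/mol in at least four cases in five: the margin to keep.

What the median correction gives here, 24.8 kcal/mol, misses the computed 24.7 kcal/mol by 0.1 kcal/mol: inside the margin.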